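Notes on this step, for later. The forecaster saw the structures, the bonds that change, the level and the medium, and it saw no number from the calculation. So the start is the drawing.

The reaction as drawn: `Brc1ccc([C:6]([CH:1]=[C:5]=[O:9])=[O:2])cc1.C[CH:10]=[O:7]>>C[C@@H:10]1[O:2][C:6](c2ccc(Br)cc2)=[CH:1][C:5](=[O:9])[O:7]1`. The step drawn here, read from left to right, is a [4+2] cycloaddition of an alpha-oxoketene with a carbonyl compound to a 1,3-dioxin-4-one. Partner A is `[O:9]=[C:5]=[CH:1][C:6](=[O:2])c1ccc(Br)cc1`, which bears C1, O2, C5, C6 and O9, and partner B is `C[CH:10]=[O:7]`, which bears O7 and C10.

Read the labels off partner A. C5 is the ketene carbon, doubly bonded to O9 and to C1. C1 carries one hydrogen and is joined to C6, the ketone carbon, which holds O2 and the para-bromophenyl ring. In partner B, C10 carries the methyl group and a hydrogen and is doubly bonded to O7. Two bonds form: O2-C10 and C5-O7. The drawn product has a six-membered ring with two oxygens in it. In the drawing C6-C1 rises to a double bond, while O2-C6, C1-C5 and C10-O7 each drop to a single bond.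

Now the forecast. The forecaster reasoned that O7 would add readily to the highly electrophilic ketene carbon C5. It thought the bromophenyl group would sharpen that electrophilicity. It argued that O2 would be a poor nucleophile toward C10. The forecaster judged that C10 would be only modestly activated. From these structures C5-O7 should be substantially advanced at the transition state, while O2-C10 should stay long and weakly formed. The forecaster reasoned that two neutral partners and a ketene this eager toward carbonyl groups would need no catalyst. It guessed a figure for the barrier above the preformed complex from that. The forecaster expected a central transition state, since the forming bonds would be long and the ketene only partly bent.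

Now the optimised saddle point. It has a single imaginary frequency of 127i cm-1. Of the stretching of the two forming bonds in the imaginary mode, C5-O7 makes up 71%.

The geometry around the ketene carbon gives C5-O7 at 2.09 Å at the transition state. The forecast of 1.85 Å for C5-O7 came out 0.24 Å too short. At the acyl oxygen the optimised structure has O2-C10 at 2.31 Å. The forecast of 2.35 Å for O2-C10 came out 0.04 Å too long, which counts as a hit. The finished ring has C5-O7 at 1.38 Å at the product end of the path and O2-C10 at 1.43 Å.

Next the bonding. The charges are IAO charges and the bond orders are of Wiberg's kind, in the IAO basis, at B3LYP-D3(BJ)/def2-SVP. In the new bonds the calculation shows C5-O7 with a bond order of 0.21 at the transition state and O2-C10 with a bond order of 0.11. The framework of partner A has O2-C6 with a bond order of 1.64, C6-C1 with a bond order of 1.17 and C1-C5 with a bond order of 1.48. Partner B has C10-O7 with a bond order of 1.74, and the outer carbonyl of the ketene has O9-C5 with a bond order of 2.04. On average the two forming bonds stand at 16% of their change in bond order. The blind forecast that the transition state would be central does not hold: the transition state is early.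

The energies remain. Barriers are counted from the complex of the two partners; unless something else is named they are given in free energy (low modes after Grimme, 1 atm), in the gas phase, at ωB97M-V/def2-TZVP//B3LYP-D3(BJ)/def2-SVP. Partner A needs 11.8 kcal/mol of electronic energy to distort partner A into its transition-state shape at B3LYP-D3(BJ)/def2-SVP in the gas phase. Partner B needs 1.0 kcal/mol of electronic energy to distort partner B into its transition-state shape at B3LYP-D3(BJ)/def2-SVP in the gas phase. Set against these costs comes an electronic interaction energy of -15.7 kcal/mol between the two distorted partners at the transition state at B3LYP-D3(BJ)/def2-SVP in the gas phase. Over the whole step there is a reaction energy in free energy (low modes after Grimme, 1 atm) between the minima at the two ends of the path at ωB97M-V/def2-TZVP//B3LYP-D3(BJ)/def2-SVP in the gas phase that comes to -19.3 kcal/mol. For the climb itself the calculation has a barrier in free energy (low modes after Grimme, 1 atm) above the complex of the two partners at ωB97M-V/def2-TZVP//B3LYP-D3(BJ)/def2-SVP in the gas phase that comes to 10.6 kcal/mol. The blind forecast of 17.0 kcal/mol for the barrier in free energy (low modes after Grimme, 1 atm) above the complex of the two partners at ωB97M-V/def2-TZVP//B3LYP-D3(BJ)/def2-SVP in the gas phase came out 6.4 kcal/mol too high.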